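Let us start from what is drawn. In both reactions a fluoride ion, `[F-]`, meets a primary alkyl fluoride, and what comes out is the same pair of molecules with the two fluorines exchanged. For the benzyl member the whole step is `[F-:5].c1ccc([CH2:2][F:6])cc1>>c1ccc([CH2:2][F:5])cc1.[F-:6]`, and for the ethyl member it is `[F-:5].C[CH2:2][F:6]>>C[CH2:2][F:5].[F-:6]`. F5-C2 forms and C2-F6 breaks, both at one carbon. C2 is a methylene carbon in each case, carrying two hydrogens, the departing F6 and one further group. That further group is the one thing we change: a phenyl ring in `FCc1ccccc1`, a methyl group in `CCF`. It sits directly on C2, the atom that takes up one bond and gives up the other, and one atom away from F5 and F6.

What do we want to know? How high is each barrier, and what does the swap do to it? Which of the two bonds at C2 has come further at the saddle point? What charge does C2 carry there?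

Before any energy we fix our convention: what follows is electronic energy at ωB97M-V/def2-TZVP on geometries from B3LYP-D3(BJ)/ma-def2-SVP (with p functions on hydrogen) in a conductor-like polarizable continuum model of acetonitrile wherever nothing else is named, with each barrier counted from the separated molecules; the geometries were optimised in that medium too. With that settled, going from the ethyl member to the benzyl member lowers the barrier in electronic energy above the separated molecules at ωB97M-V/def2-TZVP//B3LYP-D3(BJ)/ma-def2-SVP (with p functions on hydrogen) in a conductor-like polarizable continuum model of acetonitrile by 3.8 kcal/mol, from 21.0 kcal/mol to 17.2 kcal/mol.

Where does each step end? Reactants and products are the same molecules on both sides, and the reaction energy in electronic energy between the separate, relaxed molecules of the two sides at ωB97M-V/def2-TZVP//B3LYP-D3(BJ)/ma-def2-SVP (with p functions on hydrogen) in a conductor-like polarizable continuum model of acetonitrile for the ethyl member, 0.0 kcal/mol, and that for the benzyl member, 0.0 kcal/mol, are about the same.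

Now the transition states, and here we need one definition: by bond order is meant the Wiberg bond order in the IAO basis, by charge the IAO charge, at B3LYP-D3(BJ)/ma-def2-SVP (with p functions on hydrogen). The group stands on C2, and the bond that C2 has to let go is C2-F6. How does it stand against the incoming fluorine? In the calculation, at the transition state of the benzyl member, C2-F6 is further along than F5-C2. Turning to the other substrate, at the transition state of the ethyl member, F5-C2 is less advanced than C2-F6. As for the place of the saddle point along the path, the transition state is central in both members. Setting the two saddle points side by side, we find that the two members are about the same in the share of its change in bond order that F5-C2 has made, the share of its change in bond order that C2-F6 has made, the charge on F5 and the charge on F6, all at the transition state.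

That leaves the carbon itself, the atom that bears the ring or the methyl group. For it, the charge on C2 at the transition state of the benzyl member, 0.05 e, is more negative than that at the transition state of the ethyl member, 0.08 e.

One more look, now with the energies taken from the method that gave the geometries: the barrier in electronic energy above the separated molecules at B3LYP-D3(BJ)/ma-def2-SVP (with p functions on hydrogen) in a conductor-like polarizable continuum model of acetonitrile for the benzyl member, 19.1 kcal/mol, is lower than that for the ethyl member, 23.8 kcal/mol.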